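What could the forecaster see, and what lay hidden from it? It had the structures, the bonds that change, the level and the medium. It had no number from the calculation.

Drawn with labels on the reacting atoms, the step is `COC(=O)[CH:9]=[N+:7]=[N-:3].C1COC([C:6]#[CH:1])O1>>COC(=O)[C@@H:9]1[N:7]=[N:3][C:6](C2OCCO2)=[CH:1]1`.

The step drawn here, read from left to right, is a 1,3-dipolar cycloaddition of a diazo compound to an alkyne.

Partner A is `COC(=O)[CH:9]=[N+:7]=[N-:3]`, which bears N3, N7 and C9, and partner B is `[CH:1]#[C:6]C1OCCO1`, which bears C1 and C6. C9-C1 and N3-C6 form, and the product is a ring of five atoms. The ester group stands on C9, and a ring with two oxygen atoms stands on C6.

What should the forming bonds look like at the transition state? The forecaster reasoned that C9 would be the nucleophilic end of partner A and that C1 would be the open end of the triple bond. It expected C9-C1 to be the shorter of the two forming bonds. It expected N3-C6 to stay long, because the nitrogen end should be a poorer partner and C6 should be hard to reach.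

Where on the path should the transition state lie? The forecaster reasoned that both forming bonds would still be beyond bonding distance and that the triple bond would be only slightly bent. It concluded that the transition state would be early.

How high should the climb be? The forecaster judged that partner B would be essentially unactivated and that partner A would be a stabilized dipole. It reasoned that the triple bond would have to distort and that the ring on C6 would add cost without electronic help.

Now the calculation, and first the shape of the path. The path has a single stage, and its transition state has a single imaginary frequency of 475i cm-1. C9-C1 makes up 62% of the stretching of the two forming bonds in the imaginary mode, and N3-C6 makes up 38% of the stretching of the two forming bonds in the imaginary mode.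

What are the distances at that point? The optimised structure has C9-C1 measuring 2.21 Å at the transition state. The forecast of 2.20 Å for C9-C1 came out 0.01 Å too short, which counts as a hit.

On the nitrogen side, the same structure has N3-C6 measuring 2.27 Å. The forecast of 2.55 Å for N3-C6 came out 0.28 Å too long.

In the finished ring these distances end as C9-C1 measuring 1.49 Å at the product end of the path and N3-C6 measuring 1.43 Å.

How far have the bonds come? The bond orders are of Wiberg's kind, in the IAO basis and the charges are IAO charges, at B3LYP-D3(BJ)/def2-SVP. The transition state carries a bond order of 0.32 for C9-C1 at the transition state and a bond order of 0.27 for N3-C6. Inside the partners it shows a bond order of 1.25 for C9-N7, a bond order of 2.54 for C1-C6 and a bond order of 2.31 for N7-N3. C9-C1 has made 31% of its change in bond order, and N3-C6 has made 25% of its change in bond order. On average the two forming bonds stand at 28% of their change in bond order. The blind forecast that the transition state would be early holds: the transition state is early.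

How much charge passes between the partners on the way there? Partner A has given up 0.07 e of charge at the transition state, and partner B has taken up 0.07 e of charge at the transition state.

That leaves the energies. Unless something else is named, an energy here is an electronic energy at M06-2X/def2-TZVP on geometries from B3LYP-D3(BJ)/def2-SVP in the gas phase and a barrier is counted from the complex of the two partners. For the step from end to end, the calculation gives a -40.4 kcal/mol reaction energy at M06-2X/def2-TZVP//B3LYP-D3(BJ)/def2-SVP in the gas phase, in electronic energy, between the minima at the two ends of the path.

The climb to the transition state comes out as a 24.2 kcal/mol barrier at M06-2X/def2-TZVP//B3LYP-D3(BJ)/def2-SVP in the gas phase, in electronic energy, above the complex of the two partners. The blind forecast of 22.0 kcal/mol for the barrier in electronic energy above the complex of the two partners at M06-2X/def2-TZVP//B3LYP-D3(BJ)/def2-SVP in the gas phase came out 2.2 kcal/mol too low.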